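`COC/[C:4](=[N:3]\C)[CH-:5][N+:8]#[C:9]c1ccccc1`

We have one bond to make and none to break, and that one bond is C9-N3, in the step we now write on the board: `COC/[C:4](=[N:3]\C)[CH-:5][N+:8]#[C:9]c1ccccc1>>COC[c:4]1[n:3](C)[c:9](-c2ccccc2)[n:8][cH:5]1`. The step drawn here, read from left to right, is a ring closure of a C-imidoyl nitrile ylide to an imidazole.

Let us walk along the chain of the reactant. C4 carries the methoxymethyl group and is double-bonded to N3, and N3 carries a methyl group. C4 is also joined to C5, a carbon with one hydrogen and a formal negative charge. C5 is joined to N8, which holds a formal positive charge and is triple-bonded to C9, and C9 carries the phenyl ring. The product is drawn with a five-membered ring. That ring holds C4, N3, C9, N8 and C5, with the methyl group on N3, the phenyl ring on C9 and the methoxymethyl group on C4. Reading the ring with its double bonds placed, C4-N3 drops to a single bond, C9-N8 drops to a double bond and C5-C4 rises to a double bond.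

How much of this has happened at the saddle point? How close have C9 and N3 come there, and does charge shift between them?

Take the distance. The optimised saddle point has C9-N3 measuring 2.75 Å at the transition state, set beside C9-N3 measuring 1.38 Å at the product end of the path.

How far has that bond come, and what of the three bonds around it? A word on terms: the charges are IAO charges and the bond orders are of Wiberg's kind, in the IAO basis, at B3LYP-D3(BJ)/def2-SVP. In the calculation we find C9-N3 with a bond order of 0.13 at the transition state, and C9-N3 has covered 4% of the way to its product bond order. Around it stand C5-C4 with a bond order of 1.18, C9-N8 with a bond order of 2.21 and C4-N3 with a bond order of 1.69.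

Now the charges on the two atoms that are to join. At the carbon end of the new bond we have C9 with a charge of 0.05 e at the reactant end of the path and then C9 with a charge of 0.18 e at the transition state. At the nitrogen end we have N3 with a charge of -0.32 e at the reactant end of the path and then N3 with a charge of -0.35 e at the transition state.

Where does this point lie between reactant and product? This is an early transition state.

How high is the climb to it, and where does the step end? Unless something else is named, an energy here is an electronic energy at M06-2X/def2-TZVP on geometries from B3LYP-D3(BJ)/def2-SVP in the gas phase and a barrier is counted from the reactant at its lowest located minimum. The climb comes out as a 0.7 kcal/mol barrier in electronic energy above the reactant at its lowest located minimum at M06-2X/def2-TZVP//B3LYP-D3(BJ)/def2-SVP in the gas phase. The step ends with a reaction energy of -68.0 kcal/mol in electronic energy between the reactant and the product, each at its lowest located minimum at M06-2X/def2-TZVP//B3LYP-D3(BJ)/def2-SVP in the gas phase.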